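In `[CH:5]#[C:6]c1ccc(C(C)=O)cc1`, C6 carries the aromatic ring, with an acetyl group para to the alkyne, and C5 is the terminal alkyne carbon with its one hydrogen. In the partner `C[S:4][OH:2]`, S4 bears a methyl group and O2, and O2 bears H2. Written out, the step is `CC(=O)c1ccc([C:6]#[CH:5])cc1.C[S:4][OH:2]>>CC(=O)c1ccc(/[CH:6]=[CH:5]/[S@@:4](C)=[O:2])cc1`. As drawn, from left to right, this step is a syn addition of a sulfenic acid to an alkyne over five centres, giving the vinyl sulfoxide. Two bonds form, C6-H2 and C5-S4, and one breaks, O2-H2. H2 leaves O2 for the internal alkyne carbon C6, the one with the ring, and S4 takes the terminal carbon C5. The C6-C5 link is a triple bond in the alkyne and a double bond in the product. In the product C6 bears the ring and the former H2, and C5 bears S4 and its original hydrogen, with the ring and the sulfur trans across the C6-C5 double bond. S4 now has three neighbours, the methyl group, C5 and O2, with O2 drawn doubly bonded to it, and it is drawn as a stereocentre of one definite configuration. Both barriers are electronic energies in the gas phase, counted from the separated molecules, on geometries from B3LYP-D3(BJ)/def2-SVP. This step's barrier reads 14.7 kcal/mol at B3LYP/def2-SVP and 9.2 kcal/mol at B3LYP-D3(BJ)/def2-SVP, a move by -5.5 kcal/mol. That move has a median of -6.4 kcal/mol in its class (338 steps computed alike) and runs from -9.1 kcal/mol to -5.1 kcal/mol in eight of ten: this step lies inside that span. The B3LYP-D3(BJ)/def2-SVP barrier of a next step computed alike is estimated from its B3LYP/def2-SVP barrier by adding the class's median, and 2.7 kcal/mol is the allowance: eight of ten or more of the counted steps lay inside. If nothing is added, this step's barrier at B3LYP/def2-SVP is 5.5 kcal/mol off the one at B3LYP-D3(BJ)/def2-SVP; the sum with the median, 8.3 kcal/mol, is 0.9 kcal/mol off, within the allowance. This step is one of the 338 steps counted.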